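`C[C:2]1(C)[C:1](=O)[C:3](C)(C)[C:9]1=N`

Which of the bonds C2-C9, C3-C1, C2-C1 and C3-C9 have to be broken, and which have to be made up to double bonds, in this reaction? `C[C:2]1(C)[C:1](=O)[C:3](C)(C)[C:9]1=N>>C[C:2](C)=[C:1]=O.C[C:3](C)=[C:9]=N`. The steps classed with this one are steps that start from one molecule, taken from two public data sets and computed anew; they share one pattern of bonds with it: two carbon-carbon bonds break and two carbon-carbon single bonds become double bonds. The class takes in which changing bonds share an atom and leaves out all else in a structure; in size the members go up to 10 non-hydrogen atoms. Start with the reactant, and you will find the answer in its drawing. What is this molecule? It is a ring of four carbon atoms, and you can walk it as C2, C1, C3, C9 and back to C2. C1 carries a doubly bonded oxygen, a ketone group. C9, which shares no bond with C1, carries a doubly bonded nitrogen with one hydrogen on it, an imine group. C2 and C3, the two ring atoms between them, each carry two methyl groups. Which bonds go? C2-C9 breaks and C3-C1 breaks, and these are opposite edges of the ring. What becomes of the two edges that remain? C2-C1 rises to a double bond, and C3-C9 rises to a double bond. One molecule has become two. The first is the ketene `C[C:2](C)=[C:1]=O`, where C1 now bears double bonds to C2 and to the oxygen. The second is the ketenimine `C[C:3](C)=[C:9]=N`, where C9 now bears double bonds to C3 and to the nitrogen. And at the saddle point? There the reacting atoms C1, C2, C3 and C9 form a ring of four atoms. Gas phase, electronic energies, barriers from the minimum at the reactant end of the path; the geometries come from B3LYP-D3(BJ)/def2-SVP. 52.2 kcal/mol at B3LYP/def2-SVP, 52.1 kcal/mol at B3LYP-D3(BJ)/def2-SVP: this step's barrier moves by -0.1 kcal/mol between the two. Over 67 steps of the class, computed alike, that change has a median of -0.5 kcal/mol; its middle eight tenths run from -1.0 kcal/mol to -0.1 kcal/mol: this step lies at the upper edge of that span. A small median move, -0.5 kcal/mol: the allowance is what to mind; for a next step computed alike expect the barrier at B3LYP-D3(BJ)/def2-SVP within 0.5 kcal/mol of its barrier at B3LYP/def2-SVP plus the class's median: it held in eight of ten or more of these steps. With nothing added this step's barriers at B3LYP/def2-SVP and at B3LYP-D3(BJ)/def2-SVP lie 0.1 kcal/mol apart; once the median is added the distance is 0.4 kcal/mol (the sum: 51.7 kcal/mol): within the allowance; on this step the median added makes the miss larger, not smaller. This step is one of the 67 steps counted. On the same geometries the more reliable ωB97M-V/def2-TZVP gives this step a barrier of 59.3 kcal/mol.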